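The bonds to be made and broken stand in `CO[B:2](OC)[CH2:8]/[CH:5]=[CH:1]/Cl.FC[CH:9]=[O:6]>>CO[B:2](OC)[O:6][C@@H:9](CF)[C@H:1](Cl)[CH:5]=[CH2:8]`: C1-C9 forms, B2-O6 forms and C8-B2 breaks. As drawn, from left to right, this step is an allylboration of an aldehyde. B2 carries two methoxy groups and, through C8, a three-carbon chain whose end carbon C1 bears the chlorine; in the aldehyde, the carbonyl carbon C9 is joined to a fluoromethyl group. B2 thus exchanges C8 for O6. In the product C1-C5 drops to a single bond, C5-C8 rises to a double bond and O6-C9 drops to a single bond. At the saddle point, B2, O6, C9, C1, C5 and C8 form a ring of six atoms, and its shape is a chair. That saddle point and the minima on both sides were optimised at B3LYP-D3(BJ)/def2-SVP in gas phase; B3LYP-D3(BJ)/6-31G(d) and M06-2X/def2-TZVP enter as single points on those geometries. How high is the barrier at each of these levels? How far do the levels differ for this saddle point? And how high does the saddle point stand when counted from the complex of the two partners?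

The level is B3LYP-D3(BJ)/def2-SVP in the gas phase and the energies are given in electronic energy, unless something else is named; a barrier is counted from the separated molecules. Take first the level that shares its functional with the geometry's own level and differs in basis set. Set against B3LYP-D3(BJ)/def2-SVP, B3LYP-D3(BJ)/6-31G(d)//B3LYP-D3(BJ)/def2-SVP raises the barrier, counted from the separated molecules, by 2.0 kcal/mol, both in electronic energy in the gas phase. Next comes the level with another functional and another basis set. Set against B3LYP-D3(BJ)/def2-SVP, M06-2X/def2-TZVP//B3LYP-D3(BJ)/def2-SVP raises the barrier, counted from the separated molecules, by 5.0 kcal/mol, both in electronic energy in the gas phase. Now the barriers themselves, beginning with the geometry's own level. Keeping the structures of the saddle point and of the minima on both sides as B3LYP-D3(BJ)/def2-SVP gave them, the barrier in electronic energy above the separated molecules in the gas phase is 0.0 kcal/mol at B3LYP-D3(BJ)/def2-SVP, 2.0 kcal/mol at B3LYP-D3(BJ)/6-31G(d) and 5.0 kcal/mol at M06-2X/def2-TZVP.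

Now the two ends of the step. The calculation puts it at a -49.5 kcal/mol reaction energy in electronic energy between the separate, relaxed molecules of the two sides at B3LYP-D3(BJ)/def2-SVP in the gas phase. Next stands a -47.4 kcal/mol reaction energy in electronic energy between the separate, relaxed molecules of the two sides at B3LYP-D3(BJ)/6-31G(d)//B3LYP-D3(BJ)/def2-SVP in the gas phase. The third value is a -47.8 kcal/mol reaction energy in electronic energy between the separate, relaxed molecules of the two sides at M06-2X/def2-TZVP//B3LYP-D3(BJ)/def2-SVP in the gas phase.

The same saddle point also has a 10.5 kcal/mol barrier in electronic energy above the complex of the two partners at B3LYP-D3(BJ)/def2-SVP in the gas phase. Counted from the complex of the two partners the barrier in electronic energy at B3LYP-D3(BJ)/def2-SVP in the gas phase is 10.5 kcal/mol higher than counted from the separated molecules. The depth of the complex is no sharp number here: in a double-zeta basis close partners borrow each other's basis functions, and that lowers both the complex and the transition state by a few kcal/mol against the separated molecules.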